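Start with what sits on the reacting atoms in `Fc1ccccc1[C:7]#[N+:8][S-:3].COC(=O)[CH:2]=[CH2:4]>>COC(=O)[C@@H:2]1[S:3][N:8]=[C:7](c2ccccc2F)[CH2:4]1`. C7 carries a fluorophenyl ring and is joined by a triple bond to N8, and N8 holds the terminal sulfur S3. On the other molecule, C2 carries the ester group and one hydrogen, and C4 is a bare methylene end. Bonds C7-C4 and S3-C2 form, C4-C2 drops to a single bond, and C7-N8 drops to a double bond. The product is a five-membered ring with sulfur and nitrogen side by side, the ester group on the carbon next to sulfur, and the fluorophenyl ring on the carbon of the new carbon-nitrogen double bond.

As drawn, from left to right, this step is a 1,3-dipolar cycloaddition of a nitrile sulfide to an alkene.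

The forecaster reasoned that a soft, polarizable dipole with a small frontier gap would meet an activated alkene. The forecaster expected the ester group to draw electron density away from the alkene throughout the approach. The barrier should therefore be low. The forecaster argued that two pi bonds would be traded for two sigma bonds and a stable ring with a conjugated imine. The forecaster thought that the unstable dipole would gain much by losing its dipolar character. The reaction energy should therefore be strongly negative.

To fix the footing, the level is ωB97M-V/def2-TZVP//B3LYP-D3(BJ)/def2-SVP in the gas phase and the energies are given in electronic energy, unless something else is named; a barrier is counted from the separated molecules. The calculation gives a barrier of 5.4 kcal/mol in electronic energy above the separated molecules at ωB97M-V/def2-TZVP//B3LYP-D3(BJ)/def2-SVP in the gas phase. The blind forecast of 10.0 kcal/mol for the barrier in electronic energy above the separated molecules at ωB97M-V/def2-TZVP//B3LYP-D3(BJ)/def2-SVP in the gas phase lies 4.6 kcal/mol over the calculated value.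

That figure is the bare electronic one, and a working chemist will want the other kinds of energy for the same saddle point. Bringing in zero-point energy, the calculation arrives at a barrier of 6.3 kcal/mol in electronic energy with zero-point energy above the separated molecules at ωB97M-V/def2-TZVP//B3LYP-D3(BJ)/def2-SVP in the gas phase. Enthalpy comes next, with a barrier of 5.9 kcal/mol in enthalpy above the separated molecules at ωB97M-V/def2-TZVP//B3LYP-D3(BJ)/def2-SVP in the gas phase. The step to free energy is the one to watch, and it gives a barrier of 18.8 kcal/mol in free energy (harmonic, 1 atm) above the separated molecules at ωB97M-V/def2-TZVP//B3LYP-D3(BJ)/def2-SVP in the gas phase. Going from electronic energy to free energy (harmonic, 1 atm) at B3LYP-D3(BJ)/def2-SVP in the gas phase raises the barrier, counted from the separated molecules, by 13.4 kcal/mol. Treating the low modes after Grimme gives a barrier of 20.0 kcal/mol in free energy (low modes after Grimme, 1 atm) above the separated molecules at ωB97M-V/def2-TZVP//B3LYP-D3(BJ)/def2-SVP in the gas phase.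

The standard state of a free energy for dissolved molecules is the agreed concentration at which every species is counted. At that concentration the harmonic treatment gives a barrier of 16.9 kcal/mol in free energy (harmonic, 1 M) above the separated molecules at ωB97M-V/def2-TZVP//B3LYP-D3(BJ)/def2-SVP in the gas phase. The Grimme treatment gives a barrier of 18.1 kcal/mol in free energy (low modes after Grimme, 1 M) above the separated molecules at ωB97M-V/def2-TZVP//B3LYP-D3(BJ)/def2-SVP in the gas phase.

Now to where the step leads. The path ends with a reaction energy of -30.2 kcal/mol in electronic energy between the minima at the two ends of the path at B3LYP-D3(BJ)/def2-SVP in the gas phase. The same two minima also carry a reaction energy of -40.9 kcal/mol in electronic energy between the minima at the two ends of the path at ωB97M-V/def2-TZVP//B3LYP-D3(BJ)/def2-SVP in the gas phase. The separate molecules show a reaction energy of -52.1 kcal/mol in electronic energy between the separate, relaxed molecules of the two sides at ωB97M-V/def2-TZVP//B3LYP-D3(BJ)/def2-SVP in the gas phase. The blind forecast of -47.0 kcal/mol for the reaction energy in electronic energy between the separate, relaxed molecules of the two sides at ωB97M-V/def2-TZVP//B3LYP-D3(BJ)/def2-SVP in the gas phase lies 5.1 kcal/mol over the calculated value.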